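`O=[C:8]=[CH:5]Br.COC(OC)[CH:7]=[O:3]`

The forecaster reasoned that C8 between its two cumulated double bonds should be the electrophilic site of the pair. Which atoms belong to whom? Partner A is `O=[C:8]=[CH:5]Br`, which bears C5 and C8, and partner B is `COC([CH:7]=[O:3])OC`, which bears O3 and C7. The drawn product holds a four-membered ring. To reach it, two new bonds must form, C5-C7 and C8-O3.

The forecaster reasoned that the bromine on C5 should make C8 poorer in electrons still. It reasoned that O3 should therefore reach C8 first. It judged C5 to be the less electrophilic end and expected C5-C7 to close later. The forecaster thought that the two ether oxygens of the dimethoxymethyl group would leave C7 ready to accept C5. So C8-O3 should be short at the transition state, and C5-C7 should stay long. The forecaster concluded that with one bond ahead of the other the transition state should sit midway along the path. The forecaster reasoned from the missing catalyst and the small ring toward a figure for the barrier; it assumed an entropic cost on top.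

What has to be known to test all this? Geometry comes first, and the plainest question is how long each new bond is at the saddle point. The optimised structure has C5-C7 measuring 2.21 Å at the transition state. The forecast of 2.25 Å for C5-C7 was 0.04 Å too long, which counts as a hit. And the carbon-oxygen bond? The calculation places C8-O3 measuring 1.91 Å. The forecast of 1.85 Å for C8-O3 was 0.06 Å too short, which counts as a hit. For scale, the finished ring has C5-C7 measuring 1.54 Å at the product end of the path and C8-O3 measuring 1.37 Å.

A length needs a second measure beside it, and the terms for that must be fixed: by bond order is meant the Wiberg bond order in the IAO basis, by charge the IAO charge, at B3LYP-D3(BJ)/def2-SVP. The saddle point carries a bond order of 0.31 for C5-C7 at the transition state and a bond order of 0.34 for C8-O3. The two old bonds stand at a bond order of 1.36 for C5-C8 and a bond order of 1.45 for C7-O3. How far has the step come? The two forming bonds have made 31% of their change in bond order on average. The blind forecast that the transition state would be central does not hold: the transition state is early. Along the path the bonds change in one stage.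

Which pair of frontier orbitals lies closer in energy? The gap from the HOMO of partner B to the LUMO of partner A at B3LYP-D3(BJ)/def2-SVP, 4.7 eV, is smaller than the gap from the HOMO of partner A to the LUMO of partner B at B3LYP-D3(BJ)/def2-SVP, 5.3 eV. And what has moved between the partners by the saddle point? Partner A has given up 0.04 e of charge at the transition state, and partner B has taken up 0.04 e of charge at the transition state.

Now the energies, whose terms need fixing as well. What follows is free energy (harmonic, 1 atm) at ωB97M-V/def2-TZVP on geometries from B3LYP-D3(BJ)/def2-SVP in the gas phase wherever nothing else is named, with each barrier counted from the complex of the two partners. What does it cost to bend each partner into its shape at the saddle point? The electronic distortion energy of partner B at B3LYP-D3(BJ)/def2-SVP in the gas phase, 8.4 kcal/mol, is smaller than that of partner A, 16.0 kcal/mol. Against that cost the calculation sets an electronic interaction energy of -8.9 kcal/mol between the two distorted partners at the transition state at B3LYP-D3(BJ)/def2-SVP in the gas phase. The 16.0 kcal/mol of electronic energy to distort partner A, the 8.4 kcal/mol of electronic energy to distort partner B and the electronic interaction energy of -8.9 kcal/mol between them add up to the barrier of 15.5 kcal/mol in electronic energy above the separated molecules at B3LYP-D3(BJ)/def2-SVP in the gas phase.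

Where does the ring end up? The calculation has a -23.7 kcal/mol reaction energy in free energy (harmonic, 1 atm) between the minima at the two ends of the path at ωB97M-V/def2-TZVP//B3LYP-D3(BJ)/def2-SVP in the gas phase. One question remains, the height of the step itself, and the answer is a barrier of 29.3 kcal/mol in free energy (harmonic, 1 atm) above the complex of the two partners at ωB97M-V/def2-TZVP//B3LYP-D3(BJ)/def2-SVP in the gas phase. The blind forecast of 34.0 kcal/mol for the barrier in free energy (harmonic, 1 atm) above the complex of the two partners at ωB97M-V/def2-TZVP//B3LYP-D3(BJ)/def2-SVP in the gas phase was 4.7 kcal/mol too high.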